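Two bonds change hands in `CN(C)/[CH:8]=[CH:1]/[O:2][CH2:4]/[CH:7]=[CH:6]/C>>CN(C)[C@H:8]([C@@H:6](C)[CH:7]=[CH2:4])[CH:1]=[O:2]`. As drawn, the starting material is an ether: its oxygen carries a crotyl group on one side and a vinyl group with a dimethylamino end on the other. The product is an aldehyde with the dimethylamino group on the carbon next to the formyl group. C8-C6 forms and O2-C4 breaks, and the reacting atoms make a ring of six atoms at the transition state, a chair.

The IAO charges on the labelled atoms, at B3LYP-D3(BJ)/def2-SVP, in e, each at the reactant end of the path, at the transition state and at the product end: C8 -0.09, -0.07, -0.04; C1 -0.03, 0.09, 0.25; O2 -0.35, -0.43, -0.38; C4 -0.03, -0.18, -0.29; C7 -0.16, -0.16, -0.12; C6 -0.12, -0.09, -0.09. C4 is the methylene carbon bonded to the ether oxygen, and in the product it is the end of the vinyl group; on the way to the transition state C4 has become more negative by 0.15 e: the largest such shift among the labelled atoms. C1 is the vinyl carbon bonded to the same oxygen, and it ends as the formyl carbon; the largest shift toward positive charge among the labelled atoms on the way to the transition state is C1's: 0.12 e.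

The Wiberg bond orders (IAO basis, at B3LYP-D3(BJ)/def2-SVP) of the bonds that change, again at the reactant end of the path, the transition state and the product end: C8-C6 0.00, 0.24, 0.96; O2-C4 0.94, 0.32, 0.00; C1-O2 1.02, 1.47, 1.92; C4-C7 1.02, 1.47, 1.97; C8-C1 1.76, 1.36, 0.95; C7-C6 1.92, 1.47, 1.01. O2-C4 is the bond between the ether oxygen and the crotyl methylene, while C8-C6 joins the carbon that bears the dimethylamino group to the carbon that bears the crotyl methyl group; at the transition state O2-C4, which breaks, has gone through 66% of its change in bond order, the most among the bonds that form or break, and C8-C6, which forms, through 25%, the least. The synchronicity at the transition state is 0.54: it is counted only over the bonds that form or break (C8-C6 and O2-C4), not over those that only change their order, and 1 would mean that all of them have gone through the same share of their change in bond order. Reactant end of the path, transition state, product end: in that order, the sum of the Wiberg orders of the changing bonds that end at one atom: C4 (O2-C4 and C4-C7): 1.96, 1.79, 1.97, the transition state's the lowest of the three; C1 (C1-O2 and C8-C1): 2.78, 2.83, 2.87, all three within 0.10 of each other. For the climb from the ether to the chair, the calculation gives a barrier in electronic energy above the reactant at its lowest located minimum at ωB97M-V/def2-TZVP//B3LYP-D3(BJ)/def2-SVP in the gas phase that comes to 29.2 kcal/mol.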